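Student: Which bonds have to be made and broken in `C=[C:8]=[O:7].C/[CH:2]=[N:9]\N>>C=[C:8]1[O:7][C@H:2](C)[N:9]1N`, and how far does its barrier move between two kinds of calculation?

Tutor: N9-C8 forms and C2-O7 forms, while C8-O7 drops to a single bond and C2-N9 drops to a single bond. The bonds that change in this step: a carbon-nitrogen bond forms, a carbon-oxygen bond forms, a carbon-nitrogen double bond becomes a single bond and a carbon-oxygen double bond becomes a single bond; the members of its class, steps that start from two molecules, drawn from a public data set and recomputed here, share this pattern. In the steps of one class the same bonds change and the same ones share an atom; the members have at most 9 non-hydrogen atoms.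

Take the two molecules as drawn. The ketene `C=[C:8]=[O:7]` is a chain of three heavy atoms: a methylene end, then C8, then O7, with a double bond on each side of C8. C8 carries no hydrogen. The hydrazone `C/[CH:2]=[N:9]\N` has C2 double-bonded to N9. C2 bears a methyl group and one hydrogen, and N9 bears an amino group through a nitrogen-nitrogen single bond. Each of the two new bonds joins an atom of the ketene to an atom of the hydrazone. What is new in the product `C=[C:8]1[O:7][C@H:2](C)[N:9]1N` is a four-membered ring of C8, O7, C2 and N9, with the oxygen and the nitrogen opposite each other. C8 now bears O7, N9 and the methylene end, held by a double bond outside the ring. C2 bears O7, N9, the methyl group and a hydrogen, and it is a stereocentre. N9 bears C2, C8 and the amino group.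

Barriers from the separated molecules, in electronic energy, in the gas phase, on geometries optimised at B3LYP-D3(BJ)/def2-SVP. 29.7 kcal/mol at B3LYP-D3(BJ)/def2-SVP, 35.4 kcal/mol at ωB97M-V/def2-TZVP: this step's barrier moves by +5.7 kcal/mol between the two. For that change the class's median is +1.0 kcal/mol over 88 steps computed alike; eight of ten lie between -0.4 kcal/mol and +2.4 kcal/mol; this step lies over the upper end of that span. A median move of +1.0 kcal/mol is less than the scatter around it: the allowance counts for more than the median; the barrier at ωB97M-V/def2-TZVP of a next step computed alike is estimated by its barrier at B3LYP-D3(BJ)/def2-SVP with the class's median added, give or take 1.4 kcal/mol: eight of ten or more of the counted steps lay inside. With nothing added this step's barriers at B3LYP-D3(BJ)/def2-SVP and at ωB97M-V/def2-TZVP lie 5.7 kcal/mol apart; the class's median added gives a sum of 30.7 kcal/mol, 4.7 kcal/mol away: outside the allowance. This step is itself among the 88 steps counted.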